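In `C[C:4](=[CH2:9])[N-:5][N+:1]#[C:3]c1cccnc1>>C[C:4]1=[N:5][N:1]=[C:3](c2cccnc2)[CH2:9]1`, C3 carries a pyridine ring, joined through the ring carbon next but one to the pyridine nitrogen, and is triply bonded to N1, which bears the formal positive charge. N1 is singly bonded to N5, which bears the formal negative charge, and the molecule as a whole is neutral. N5 in turn carries a vinyl unit: C4 holds a methyl group and is doubly bonded to the terminal methylene carbon C9. The reactant is a nitrile imine in which C3, N1, N5, C4 and C9 make up an open chain of five atoms, with C3 and C9 at its two ends. In the reaction these two ends join as C3-C9 forms. C4-C9 drops to a single bond, N5-C4 rises to a double bond, and C3-N1 goes from a triple to a double bond. Both formal charges are gone in the drawn product, and C9 is now a ring methylene carbon between C3 and C4. The new ring has five atoms, two of them adjacent nitrogens.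

Of this reaction's class 32 reactions are computed by us and summarised on a card (the numbers of one class's reactions, counted together); each is, as drawn, a 1,5-electrocyclisation of an N-vinyl nitrile imine; these reactions all start from a nitrile imine with a prop-1-en-2-yl group on the end nitrogen and a carbon group on the nitrile carbon or an N-vinyl nitrile imine with a group on the nitrile carbon and none on the vinyl group. Electronic energies throughout, at ωB97M-V/def2-TZVP//B3LYP-D3(BJ)/def2-SVP in the gas phase; barriers are measured from the minimum at the reactant end of the path. From 13.0 kcal/mol to 14.7 kcal/mol run the middle eight tenths of the card's barriers; the median of all is 13.7 kcal/mol. Estimating each member by the median of all the others gives a mean absolute error of 0.6 kcal/mol, and 97% of the members come out within two kcal/mol. For this reaction, left out of the count, the card says 13.8 kcal/mol. This reaction's own calculation finds a barrier of 13.1 kcal/mol. Among the card's barriers this one lies at the lower edge of the span that holds eight of ten, within 0.1 kcal/mol of that end. The estimate stands 0.7 kcal/mol too high, which is about as large as the 0.6 kcal/mol that the card errs by on the mean. At the saddle point, in eight of ten of the card's reactions C3-C9 measures between 2.40 Å and 2.42 Å; the card's estimate is 2.41 Å, the calculated length 2.41 Å.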